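`CC(=O)[C:1]#[N+:3][O-:9].C[C:2](C)=[CH:7]C=O>>CC(=O)[C:1]1=[N:3][O:9][C@H:7](C=O)[C:2]1(C)C` Of the two new bonds, the one from the nitrile oxide carbon to the dimethyl-bearing alkene carbon and the one from the oxide oxygen to the alkene carbon next to the aldehyde group, which has come furthest at the transition state? As drawn, an acetyl-substituted nitrile oxide meets an unsaturated aldehyde whose alkene carries two methyl groups at its outer end. C1-C2 forms and O9-C7 forms, closing a ring of five atoms in the product. In the calculation the reactant end of the path is one complex in which the two partners lie side by side.

Reactant end of the path, transition state, product end: in that order, the Wiberg orders (IAO basis, at B3LYP-D3(BJ)/def2-SVP) of the bonds that change: C1-C2 0.00, 0.33, 0.96; O9-C7 0.00, 0.17, 0.92; C1-N3 2.26, 1.99, 1.77; C2-C7 1.73, 1.48, 0.95; N3-O9 1.50, 1.47, 1.07. Between the carbon-carbon and the carbon-oxygen bond of the new ring, of the bonds that form or break, C1-C2, which forms, has come furthest at the transition state, 35% of its change in bond order, and O9-C7, which forms, least, 19%. C1 is the nitrile oxide carbon, with the acetyl group beside it, and C2 is the alkene carbon that bears the two methyl groups; O9 is the terminal oxide oxygen, and C7 is the alkene carbon that holds the aldehyde group. A synchronicity of 1 would mean that the bonds that form or break (C1-C2 and O9-C7) have all gone through the same share of their change in bond order at the transition state; it is 0.71, and the bonds that only change their order are not counted in it.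

Again reactant end, transition state, product end of the path: the labelled atoms' IAO charges, at B3LYP-D3(BJ)/def2-SVP, in e: C1 -0.08, -0.03, 0.05; N3 0.33, 0.22, -0.06; O9 -0.32, -0.26, -0.25; C2 0.11, 0.07, 0.03; C7 -0.25, -0.17, 0.02. N3 is the central atom of the nitrile oxide, drawn with a formal positive charge between C1 and O9, and the largest shift toward negative charge among the labelled atoms on the way to the transition state is N3's: 0.11 e. In the product drawing the same nitrogen is a neutral ring atom, double-bonded to carbon and single-bonded to oxygen. Most of the shift in charge on the labelled atoms comes after the transition state. Added up over the changing bonds that end at one atom, the Wiberg orders at the reactant end of the path, at the transition state and at the product end come to: N3 (C1-N3 and N3-O9): 3.76, 3.46, 2.84, at the transition state neither lowest nor highest by as much as 0.10.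

For the closure of the ring at C1-C2 and O9-C7 the computed path has a 12.5 kcal/mol barrier in electronic energy above the separated molecules at ωB97M-V/def2-TZVP//B3LYP-D3(BJ)/def2-SVP in the gas phase.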